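Look at the cation as drawn, `[CH2:1]=[CH:5][CH+]/[CH:7]=[CH:9]/[CH:3]1CC1`. What sits on the reacting atoms? C1 is a methylene end of the chain. C9, the other end, carries a cyclopropyl group, attached through C3. Next to them, C5 and C7 each carry a single hydrogen. The formal positive charge stands on the carbon between C5 and C7. In this step C1-C9 forms, C1-C5 drops to a single bond, C7-C9 drops to a single bond and the bond between C7 and the central carbon rises to a double bond. The product, `C1=[CH:7][C@@H:9]([CH:3]2CC2)[CH2:1][CH+:5]1`, holds a five-membered ring, with the formal charge drawn on C5.

What should this closure cost? The forecaster reasoned that this was a four-electron ring closure of a cation, and it expected the closure to be easy. The forecaster argued that the chain ends would already carry positive character and that a strong single bond would replace a weak pi interaction. It reasoned that the cyclopropyl ring would stabilise the open cation by conjugation, and it expected that help to vanish once C9 became a saturated carbon. The forecaster expected this loss to raise the barrier and to make the closure less exothermic than for the unsubstituted cation. It assumed that the reactant would have to rotate from its extended lowest conformer into a coiled shape, and that this cost would be folded into the barrier. The forecaster concluded that the closure would have a barrier to clear and would still release energy overall.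

How high is that barrier, then? Fix the terms now: the level is ωB97M-V/def2-TZVP//B3LYP-D3(BJ)/def2-SVP in the gas phase and the energies are given in electronic energy, unless something else is named; a barrier is counted from the reactant at its lowest located minimum. The closure has to clear a barrier in electronic energy above the reactant at its lowest located minimum at ωB97M-V/def2-TZVP//B3LYP-D3(BJ)/def2-SVP in the gas phase that comes to 15.4 kcal/mol. The blind forecast of 15.0 kcal/mol for the barrier in electronic energy above the reactant at its lowest located minimum at ωB97M-V/def2-TZVP//B3LYP-D3(BJ)/def2-SVP in the gas phase lies 0.4 kcal/mol under the calculated value and counts as a hit. And the step as a whole? The calculation has a reaction energy in electronic energy between the separate, relaxed molecules of the two sides at ωB97M-V/def2-TZVP//B3LYP-D3(BJ)/def2-SVP in the gas phase that comes to -2.7 kcal/mol. The blind forecast of -7.0 kcal/mol for the reaction energy in electronic energy between the separate, relaxed molecules of the two sides at ωB97M-V/def2-TZVP//B3LYP-D3(BJ)/def2-SVP in the gas phase lies 4.3 kcal/mol under the calculated value.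

Now keep the same saddle point and change the kind of energy. Add zero-point energy and you have a barrier in electronic energy with zero-point energy above the reactant at its lowest located minimum at ωB97M-V/def2-TZVP//B3LYP-D3(BJ)/def2-SVP in the gas phase that comes to 15.0 kcal/mol. Enthalpy comes next, with a barrier in enthalpy above the reactant at its lowest located minimum at ωB97M-V/def2-TZVP//B3LYP-D3(BJ)/def2-SVP in the gas phase that comes to 14.2 kcal/mol. What is the free energy of activation? It is the work needed at constant temperature and pressure to bring the reactant to the saddle point, the quantity that enters a rate constant. With harmonic modes you get a barrier in free energy (harmonic, 1 atm) above the reactant at its lowest located minimum at ωB97M-V/def2-TZVP//B3LYP-D3(BJ)/def2-SVP in the gas phase that comes to 16.1 kcal/mol. Treat the low modes after Grimme and switch the standard state, and the figure is a barrier in free energy (low modes after Grimme, 1 M) above the reactant at its lowest located minimum at ωB97M-V/def2-TZVP//B3LYP-D3(BJ)/def2-SVP in the gas phase that comes to 15.9 kcal/mol. Measured against the bare electronic barrier, going from electronic energy to free energy (low modes after Grimme, 1 M) at B3LYP-D3(BJ)/def2-SVP in the gas phase moves the barrier, counted from the reactant at its lowest located minimum, by 0.5 kcal/mol, which counts as about the same.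

From where do you start the count? Every barrier so far starts at the reactant's lowest minimum. The path itself has a minimum at its reactant end, and from there the calculation gives a barrier in electronic energy above the minimum at the reactant end of the path at ωB97M-V/def2-TZVP//B3LYP-D3(BJ)/def2-SVP in the gas phase that comes to 8.8 kcal/mol.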